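`CO[C:8](C[CH:7](N)[C:9](=O)[OH:2])=[O:5]`

An amino group and a carboxylic acid group sit on C7, and a methoxy group and a carbonyl oxygen sit on C8, in the step `CO[C:8](C[CH:7](N)[C:9](=O)[OH:2])=[O:5]>>CO[C:8]1([OH:5])C[CH:7]1N.O=[C:9]=[O:2]`. A carbon-carbon bond forms, a hydrogen-oxygen bond forms, a carbon-carbon bond breaks, a hydrogen-oxygen bond breaks, a carbon-oxygen single bond becomes a double bond and a carbon-oxygen double bond becomes a single bond: this pattern the step shares with the other members of its class, steps that start from one molecule, all from two public data sets, all recomputed alike. For the class it counts which bonds change and which of them share an atom, nothing else in the molecule; no member has more than 10 non-hydrogen atoms. The reactant `CO[C:8](=[O:5])C[CH:7](N)[C:9](=O)[OH:2]` is one open chain with a methyl ester at one end and a carboxylic acid at the other, and a single methylene group joins C7 to C8. C7 also carries one hydrogen. Within the acid group, C9 bears a doubly bonded oxygen and the hydroxyl oxygen O2, which holds H2. Within the ester, O5 is the oxygen doubly bonded to C8. Six atoms take part in the change: C7, C8, O5, H2, O2 and C9. At the saddle point they form a ring of six atoms. C7-C9 breaks, and C9 departs with both its oxygens as carbon dioxide, `O=[C:9]=[O:2]`. C9-O2 rises to a double bond. O2-H2 breaks and O5-H2 forms, which passes H2 from the acid oxygen to the ester oxygen, and C8-O5 drops to a single bond. C7-C8 forms between the two carbons on either side of the methylene group. The new ring in `CO[C:8]1([OH:5])C[CH:7]1N` has three carbons, C7, C8 and the methylene carbon, and C8 now bears a hydroxyl group beside its methoxy group. Electronic energies in the gas phase, barriers from the minimum at the reactant end of the path; both levels on geometries from B3LYP-D3(BJ)/def2-SVP. This step's barrier is 61.8 kcal/mol at B3LYP-D3(BJ)/def2-SVP and 65.3 kcal/mol at ωB97M-V/def2-TZVP: it moves by +3.5 kcal/mol. The class's own record, 178 steps computed alike: a median move of +4.3 kcal/mol, eight of ten from +1.9 kcal/mol to +7.0 kcal/mol: this step lies inside that span. The rule to carry over to a next step of this class computed alike: barrier at B3LYP-D3(BJ)/def2-SVP plus the class's median gives the barrier at ωB97M-V/def2-TZVP, within 2.7 kcal/mol for eight of ten or more of the steps counted. If nothing is added, this step's barrier at B3LYP-D3(BJ)/def2-SVP is 3.5 kcal/mol off the one at ωB97M-V/def2-TZVP; the sum with the median, 66.1 kcal/mol, is 0.8 kcal/mol off, within the allowance. This step belongs to the 178 steps counted.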